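On seeing `[CH3:7][OH:1].COc1ccccc1C[CH:3]=[O:2]>>[CH2:7]=[O:1].COc1ccccc1C[CH2:3][OH:2]`, the forecaster thought that the hydrogen on C7 would be given up reluctantly.

As drawn, from left to right, this step is an uncatalysed transfer of two hydrogens from an alcohol to a carbonyl group.

Partner A is `[CH3:7][OH:1]`, which bears O1, H1, C7 and H7, and partner B is `COc1ccccc1C[CH:3]=[O:2]`, which bears O2 and C3.

What must change can be read off the drawing. C7 bears O1 and three hydrogens, and H7 is the one of these that moves. C3 bears O2, one hydrogen and a methylene group, and that methylene group joins it to a benzene ring with a methoxy group. H7 moves from C7 to C3, and H1 moves from O1 to O2. H7-C7 and O1-H1 break, while H7-C3 and H1-O2 form. C7-O1 rises to a double bond, and C3-O2 drops to a single bond. The oxygen of the methoxy group takes no part. The two products are `C=O` and `COc1ccccc1CCO`. No metal, acid or third molecule stands in the reaction as drawn.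

How hard should the step be? The forecaster reasoned that C7 carried no substituent that could stabilise the partial positive character building on it. It judged that the methoxy-substituted ring stood too remote from the carbonyl group to have more than a small effect. It argued that a transfer with no metal or acid to polarise the carbonyl group would pay heavily in electronic energy. It expected a further penalty in free energy from bringing two molecules together in a tight cyclic arrangement.

What should the transition state look like? The forecaster pictured both hydrogens roughly midway between the atoms that give and take them. It guessed one length for the forming H7-C3 and another for the breaking O1-H1 from that picture. The forecaster judged the overall change to be slightly uphill and close to balanced, and it concluded that the transition state would be central.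

What kind of path links the two sides in the calculation? The path runs in one stage, and its transition state has a single imaginary frequency of 1488i cm-1.

Where does H7 stand at that point? It begins on C7, with an H7-C7 distance of 1.11 Å at the reactant end of the path, and ends on C3, with an H7-C3 distance of 1.11 Å at the product end of the path. The optimised saddle point has an H7-C7 distance of 1.34 Å at the transition state and an H7-C3 distance of 1.34 Å. The forecast of 1.35 Å for H7-C3 is 0.01 Å longer than the calculated value and counts as a hit.

The oxygen side is the next question. H1 begins on O1, with an O1-H1 distance of 0.98 Å at the reactant end of the path, and ends on O2, with an H1-O2 distance of 0.97 Å at the product end of the path. The same saddle point holds an H1-O2 distance of 1.18 Å at the transition state and an O1-H1 distance of 1.21 Å. The forecast of 1.20 Å for O1-H1 is 0.01 Å shorter than the calculated value and counts as a hit.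

How is the motion of the imaginary mode shared out? On the oxygen side, of the stretching of the four forming and breaking bonds in the imaginary mode, O1-H1 makes up 31%. For the bond that H1 makes to O2, of the stretching of the four forming and breaking bonds in the imaginary mode, H1-O2 makes up 29%. On the carbon side, of the stretching of the four forming and breaking bonds in the imaginary mode, H7-C7 makes up 20%. For the bond that H7 makes to C3, of the stretching of the four forming and breaking bonds in the imaginary mode, H7-C3 makes up 21%.

The next question concerns the bonds themselves. By bond order is meant the Wiberg bond order in the IAO basis, by charge the IAO charge, at B3LYP-D3(BJ)/def2-SVP. The two bonds to H7 show H7-C7 with a bond order of 0.47 at the transition state and H7-C3 with a bond order of 0.46. The two bonds to H1 show O1-H1 with a bond order of 0.42 and H1-O2 with a bond order of 0.45. The two carbon-oxygen bonds show C7-O1 with a bond order of 1.34 and C3-O2 with a bond order of 1.31. On average the four forming and breaking bonds stand at 51% of their change in bond order, with a synchronicity of 0.99 at the transition state. The blind forecast that the transition state would be central holds: the transition state is central.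

Does charge pass between the two molecules? Partner A has given up 0.19 e of charge at the transition state, and partner B has taken up 0.19 e of charge at the transition state. Within partner B, C3 has 0.29 e on C3 at the reactant end of the path, set against 0.15 e on C3 at the transition state. Its neighbour O2 has -0.38 e on O2 at the reactant end of the path, set against -0.47 e on O2 at the transition state.

From here on the questions concern energy. Unless something else is named, an energy here is a free energy (low modes after Grimme, 1 M) at ωB97M-V/def2-TZVP on geometries from B3LYP-D3(BJ)/def2-SVP in the gas phase, and a barrier is counted from the separated molecules.

Which frontier orbitals lie closer to each other? One pairing joins the HOMO of partner A at -7.3 eV at B3LYP-D3(BJ)/def2-SVP with the LUMO of partner B at -0.6 eV at B3LYP-D3(BJ)/def2-SVP. The other joins the HOMO of partner B at -6.3 eV at B3LYP-D3(BJ)/def2-SVP with the LUMO of partner A at 1.4 eV at B3LYP-D3(BJ)/def2-SVP. The gap from the HOMO of partner B to the LUMO of partner A at B3LYP-D3(BJ)/def2-SVP, 7.7 eV, is larger than the gap from the HOMO of partner A to the LUMO of partner B at B3LYP-D3(BJ)/def2-SVP, 6.6 eV.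

What does each partner pay to reach the geometry of the transition state? The electronic distortion energy of partner B at B3LYP-D3(BJ)/def2-SVP in the gas phase, 16.8 kcal/mol, is smaller than that of partner A, 49.4 kcal/mol. In electronic terms, the 49.4 kcal/mol of electronic energy to distort partner A, the 16.8 kcal/mol of electronic energy to distort partner B and the electronic interaction energy of -45.4 kcal/mol between them add up to the barrier of 20.8 kcal/mol in electronic energy above the separated molecules at B3LYP-D3(BJ)/def2-SVP in the gas phase.

How do the two sides of the drawn step compare? The calculation places between them a 5.1 kcal/mol reaction energy in free energy (low modes after Grimme, 1 M) between the separate, relaxed molecules of the two sides at ωB97M-V/def2-TZVP//B3LYP-D3(BJ)/def2-SVP in the gas phase.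

And how high is the climb in free energy? The step costs a 38.6 kcal/mol barrier in free energy (low modes after Grimme, 1 M) above the separated molecules at ωB97M-V/def2-TZVP//B3LYP-D3(BJ)/def2-SVP in the gas phase. The blind forecast of 48.0 kcal/mol for the barrier in free energy (low modes after Grimme, 1 M) above the separated molecules at ωB97M-V/def2-TZVP//B3LYP-D3(BJ)/def2-SVP in the gas phase lies 9.4 kcal/mol over the calculated value.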